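`Clc1ccccc1[SiH2:5][CH2:9][C:2]#[N:7]`

Si5 carries two hydrogens and an aryl ring with a chlorine on the carbon next to the one bonded to silicon. Its fourth bond goes to the methylene carbon C9, and C9 bears the cyano group, with C2 triple-bonded to N7. The step as drawn is `Clc1ccccc1[SiH2:5][CH2:9][C:2]#[N:7]>>Clc1ccccc1[SiH2:5][N:7]=[C:2]=[CH2:9]`. As drawn, from left to right, this step is a 1,3 shift of silicon from carbon to nitrogen in alpha-silyl nitriles. Si5-N7 forms and Si5-C9 breaks. C9-C2 rises to a double bond, and C2-N7 goes from a triple bond to a double bond in the same step.

The forecaster pictured Si5 bridging C9 and N7 in a cyclic transition state. It reasoned that silicon would tolerate the long partial bonds of such a bridge. The forecaster expected the bending of the nitrile unit to work against that ease. The forecaster reasoned that the chlorinated aryl ring would make silicon somewhat more electrophilic. It thought that such a silicon should attract N7 in the transition state. For the overall energy, the forecaster reasoned that the silicon-nitrogen bond would be stronger than the silicon-carbon bond. It reasoned that giving up the strong triple bond for two cumulated double bonds would weigh heavier, and it expected the product to lie above the reactant.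

For the numbers, energies are given in electronic energy at ωB97M-V/def2-TZVP//B3LYP-D3(BJ)/def2-SVP in the gas phase and a barrier is counted from the reactant at its lowest located minimum, unless something else is named. The calculation gives a barrier of 55.3 kcal/mol above the reactant at its lowest located minimum, in electronic energy at ωB97M-V/def2-TZVP//B3LYP-D3(BJ)/def2-SVP in the gas phase. The blind forecast of 38.0 kcal/mol for the barrier in electronic energy above the reactant at its lowest located minimum at ωB97M-V/def2-TZVP//B3LYP-D3(BJ)/def2-SVP in the gas phase proved 17.3 kcal/mol too low.

This bare electronic figure is the first rung of a ladder of energies. Zero-point energy enters next, with a barrier of 53.5 kcal/mol above the reactant at its lowest located minimum, in electronic energy with zero-point energy at ωB97M-V/def2-TZVP//B3LYP-D3(BJ)/def2-SVP in the gas phase. Enthalpy comes to a barrier of 53.5 kcal/mol above the reactant at its lowest located minimum, in enthalpy at ωB97M-V/def2-TZVP//B3LYP-D3(BJ)/def2-SVP in the gas phase. Free energy follows, at a barrier of 54.0 kcal/mol above the reactant at its lowest located minimum, in free energy (harmonic, 1 atm) at ωB97M-V/def2-TZVP//B3LYP-D3(BJ)/def2-SVP in the gas phase. Going from electronic energy to free energy (harmonic, 1 atm) at B3LYP-D3(BJ)/def2-SVP in the gas phase lowers the barrier, counted from the reactant at its lowest located minimum, by 1.3 kcal/mol. The low modes come next, with a barrier of 53.8 kcal/mol above the reactant at its lowest located minimum, in free energy (low modes after Grimme, 1 atm) at ωB97M-V/def2-TZVP//B3LYP-D3(BJ)/def2-SVP in the gas phase. A standard state is the reference pressure or concentration assigned to each species when a free energy is quoted, and for dissolved species it is a concentration. The molar reference brings a barrier of 54.0 kcal/mol above the reactant at its lowest located minimum, in free energy (harmonic, 1 M) at ωB97M-V/def2-TZVP//B3LYP-D3(BJ)/def2-SVP in the gas phase. With the low modes treated again, the count stands at a barrier of 53.8 kcal/mol above the reactant at its lowest located minimum, in free energy (low modes after Grimme, 1 M) at ωB97M-V/def2-TZVP//B3LYP-D3(BJ)/def2-SVP in the gas phase.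

The zero of the count is a choice of its own. Starting at the end of the path itself yields a barrier of 54.4 kcal/mol above the minimum at the reactant end of the path, in electronic energy at ωB97M-V/def2-TZVP//B3LYP-D3(BJ)/def2-SVP in the gas phase.

The last question is where the step leads. The path has a reaction energy of 9.1 kcal/mol between the minima at the two ends of the path, in electronic energy at ωB97M-V/def2-TZVP//B3LYP-D3(BJ)/def2-SVP in the gas phase. The geometry level has a reaction energy of 7.6 kcal/mol between the minima at the two ends of the path, in electronic energy at B3LYP-D3(BJ)/def2-SVP in the gas phase. The step has a reaction energy of 10.0 kcal/mol between the reactant and the product, each at its lowest located minimum, in electronic energy at ωB97M-V/def2-TZVP//B3LYP-D3(BJ)/def2-SVP in the gas phase. The blind forecast of 6.0 kcal/mol for the reaction energy in electronic energy between the reactant and the product, each at its lowest located minimum at ωB97M-V/def2-TZVP//B3LYP-D3(BJ)/def2-SVP in the gas phase proved 4.0 kcal/mol too low.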